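`[BH3-:3][NH3+:9].N#CC[N:1]=[CH2:5]>>[BH2:3][NH2:9].N#CC[NH:1][CH3:5]`

`[BH3-:3][NH3+:9].Fc1cc(F)cc([N:1]=[CH2:5])c1>>[BH2:3][NH2:9].Fc1cc(F)cc([NH:1][CH3:5])c1`

The two reactions shown share their class: either one, taken from left to right as drawn, is a transfer of two hydrogens from an amine borane to an imine.

One group differs between the two drawings, the one on N1: a cyanomethyl group in the cyanomethyl member, a 3,5-difluorophenyl group in the 3,5-difluorophenyl member. The left-hand side of each reaction holds the amine borane, with a formal negative charge on B3 and a formal positive charge on N9, and the imine, where N1 is doubly bonded to the methylene carbon C5. The right-hand side holds the neutral molecule of B3 and N9, each with two hydrogens, and the amine, where N1 carries the former H9. Two bonds are new on the right-hand side in both members: H9-N1 and H3-C5. Two are gone: H9-N9 and B3-H3. C5-N1 drops to a single bond, and C5 ends as a methyl carbon. On both sides the changed group stands directly on N1, an atom whose bonds change. The cyanomethyl group is attached there through its own methylene carbon, and the cyano group is bonded to that carbon. The 3,5-difluorophenyl group is attached through a ring carbon, and each fluorine stands on a ring carbon two bonds away from that one.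

The same structures, those optimised at B3LYP-D3(BJ)/def2-SVP, are used at both levels; only the level changes; the reaction energies stay electronic and in the gas phase; either member's reaction energy is a difference between the separate, relaxed molecules of the two sides: right-hand side less left-hand side; lower means further towards the negative; at 1.0 kcal/mol or less apart, two reaction energies are too close to call.

For the reaction energy at B3LYP/def2-SVP the calculation returns -35.0 kcal/mol for the cyanomethyl member and -37.4 kcal/mol for the 3,5-difluorophenyl member: the 3,5-difluorophenyl member is lower in reaction energy by 2.4 kcal/mol.

At B3LYP-D3(BJ)/def2-SVP, -35.3 kcal/mol is computed as the reaction energy of the cyanomethyl member, -37.5 kcal/mol as that of the 3,5-difluorophenyl member; the 3,5-difluorophenyl member's reaction energy is the lower of the two, by 2.2 kcal/mol.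

The difference, the 3,5-difluorophenyl member's reaction energy less the cyanomethyl member's, is what a formal exchange would cost or give: the 3,5-difluorophenyl member's reaction forwards together with the cyanomethyl member's backwards.

Between B3LYP/def2-SVP and B3LYP-D3(BJ)/def2-SVP the shifts in reaction energy are -0.3 kcal/mol for the cyanomethyl member, -0.1 kcal/mol for the 3,5-difluorophenyl member: the difference goes from -2.4 kcal/mol to -2.2 kcal/mol, a change of 0.2 kcal/mol.

Within the class (151 counted pairs from 125 reactions), the median sizes are 0.3 kcal/mol for the shift of a reaction energy and 0.2 kcal/mol for the change of a difference; in eight pairs out of ten the change stays at 0.7 kcal/mol or less; 97 pairs can be ranked at B3LYP/def2-SVP, and at B3LYP-D3(BJ)/def2-SVP the ranking is unchanged in 89, reversed in none and lost, as too close, in 8; this pair was itself counted.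

If the pair is a new one of this class, no correction is applied: the difference at B3LYP/def2-SVP is taken over at B3LYP-D3(BJ)/def2-SVP, and eight times out of ten that misses by 0.7 kcal/mol or less; in 89 of the 97 ranked pairs the lower member stays the same; the 0.2 kcal/mol of a difference compares with 0.3 kcal/mol for a reaction energy on its own: larger, though not double; the 0.7 kcal/mol reflects how the differences scatter, not how accurate either level is.

This pair's own difference changes by 0.2 kcal/mol between the two settings, within the rule's 0.7 kcal/mol; at B3LYP/def2-SVP as at B3LYP-D3(BJ)/def2-SVP, the lower reaction energy belongs to the 3,5-difluorophenyl member.

How often such an estimate holds was counted on some computed cases of the class; for further cases it may hold less often.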